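The ring in which the bonds change is the place to start, and the step as drawn names its atoms: `Fc1c(F)c(F)c(/[CH:3]=[CH:6]/[CH2:9][O:8][C:2](C(F)(F)F)=[NH:4])c(F)c1F>>Fc1c(F)c(F)c([C@@H:3]([NH:4][C:2](C(F)(F)F)=[O:8])[CH:6]=[CH2:9])c(F)c1F`. At the saddle point the reacting atoms N4, C2, O8, C9, C6 and C3 form a ring of six, in the chair shape. Which bonds must change for the product to appear? N4-C3 forms and O8-C9 breaks. C2-O8 rises to a double bond, and N4-C2 drops to a single bond. C9-C6 rises to a double bond, and C6-C3 drops to a single bond. The aryl ring with its five fluorine atoms stays on C3, and the trifluoromethyl group stays on C2.

As drawn, from left to right, this step is a [3,3]-sigmatropic rearrangement of an allylic imidate to an amide (the Overman type).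

A careful reader now has to ask where the structures come from. The saddle point and the minima on both sides were optimised at B3LYP-D3(BJ)/def2-SVP in gas phase. For the energies, the level is B3LYP-D3(BJ)/def2-SVP in the gas phase, the energies are given in electronic energy and a barrier is counted from the reactant at its lowest located minimum, unless something else is named. Each of the other two levels is a single point on those geometries.

How far does the barrier of this step depend on the level at which its energy is taken? And in which direction does each change of level act? Start with a change of basis set alone: in electronic energy in the gas phase, the change from B3LYP-D3(BJ)/def2-SVP to B3LYP-D3(BJ)/6-31G(d)//B3LYP-D3(BJ)/def2-SVP lowers the barrier, counted from the reactant at its lowest located minimum, by 2.0 kcal/mol. The remaining level keeps that basis set and drops the dispersion correction: in electronic energy in the gas phase, the change from B3LYP-D3(BJ)/def2-SVP to B3LYP/6-31G(d)//B3LYP-D3(BJ)/def2-SVP raises the barrier, counted from the reactant at its lowest located minimum, by 2.8 kcal/mol.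

Those are differences, so what are the barriers themselves? The calculation starts from a barrier of 32.9 kcal/mol in electronic energy above the reactant at its lowest located minimum at B3LYP-D3(BJ)/def2-SVP in the gas phase. Next in the same order comes a barrier of 30.9 kcal/mol in electronic energy above the reactant at its lowest located minimum at B3LYP-D3(BJ)/6-31G(d)//B3LYP-D3(BJ)/def2-SVP in the gas phase. The third entry is a barrier of 35.7 kcal/mol in electronic energy above the reactant at its lowest located minimum at B3LYP/6-31G(d)//B3LYP-D3(BJ)/def2-SVP in the gas phase.

What about the two ends of the path, taken level by level? The step comes out with a reaction energy of -13.5 kcal/mol in electronic energy between the reactant and the product, each at its lowest located minimum at B3LYP-D3(BJ)/def2-SVP in the gas phase. Next stands a reaction energy of -12.3 kcal/mol in electronic energy between the reactant and the product, each at its lowest located minimum at B3LYP-D3(BJ)/6-31G(d)//B3LYP-D3(BJ)/def2-SVP in the gas phase. The series closes with a reaction energy of -10.1 kcal/mol in electronic energy between the reactant and the product, each at its lowest located minimum at B3LYP/6-31G(d)//B3LYP-D3(BJ)/def2-SVP in the gas phase.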